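`C[c:1]1[n:6][cH:2][cH:8][n:3][n:4]1.C=CC[CH:7]=[CH2:10]`

Start with what sits on the reacting atoms. In the six-membered ring, C1 carries a methyl group and stands between two ring nitrogens, N4 and N6. C8 carries a hydrogen and has N3 and C2 as its ring neighbours. On the open chain, C10 is a terminal methylene, and C7 carries the allyl chain. Can you see the whole step? Here it is as drawn: `C[c:1]1[n:6][cH:2][cH:8][n:3][n:4]1.C=CC[CH:7]=[CH2:10]>>C=CC[C@H:7]1[C@@:1]2(C)[N:6]=[CH:2][C@H:8]([N:3]=[N:4]2)[CH2:10]1`.

As drawn, from left to right, this step is a Diels-Alder reaction of an azine with an alkene.

What has to change? Two bonds form, C1-C7 and C8-C10. C7-C10 drops to a single bond, and N4-N3 and N6-C2 each rise to a double bond. Now look at the drawn product. C1 and C8 are the two bridgeheads, and three bridges of two atoms each join them: N4 and N3, N6 and C2, C7 and C10. The methyl group stays on C1, and the allyl chain stays on C7 with its own double bond as drawn on both sides.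

What would you expect from these structures alone? The forecaster reasoned that the pairing was a poor one, with an unactivated alkene and a ring carrying only a methyl group. It expected a barrier above that of a well-matched pair. The forecaster expected C8-C10 to form earlier, because that bond would join a ring carbon with no substituent to the terminal methylene. It expected C1-C7 to trail, because the methyl group on C1 and the chain on C7 would get in the way and the overlap would be poorer. The forecaster reasoned that C1-C7 would close in the same continuous descent as C8-C10, with no intermediate between them. The forecaster expected a central transition state for a moderately exothermic reaction.

Now walk along the path from the reactant end toward the product end, and keep two conventions in mind. Barriers are counted from the complex of the two partners; unless something else is named they are given in electronic energy, in the gas phase, at B3LYP-D3(BJ)/def2-SVP. Distances and bond orders are what you watch from here on, and bond orders are Wiberg bond orders in the IAO basis and charges are IAO charges.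

Take the two new carbon-carbon contacts: at 1% of the stretch of the path in which the bonds change the electronic energy at B3LYP-D3(BJ)/def2-SVP in the gas phase is 11.4 kcal/mol above the complex of the two partners, with C1-C7 at 2.67 Å (bond order 0.05), C8-C10 at 2.62 Å (0.06).

Where does the transition state lie? The transition state lies at 52% of the stretch of the path in which the bonds change. On its place along the path, the blind forecast that the transition state would be central holds: judged by how far the bond changes have come, the transition state is central.

How high is that saddle point? The climb comes out as a barrier of 24.0 kcal/mol in electronic energy above the complex of the two partners at B3LYP-D3(BJ)/def2-SVP in the gas phase. Next to that stands a barrier of 25.9 kcal/mol in electronic energy above the complex of the two partners at ωB97M-V/def2-TZVP//B3LYP-D3(BJ)/def2-SVP in the gas phase. Now the height itself: the blind forecast of 27.0 kcal/mol for the barrier in electronic energy above the complex of the two partners at B3LYP-D3(BJ)/def2-SVP in the gas phase was 3.0 kcal/mol too high.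

What does the profile look like as a whole? The blind forecast that the path would run in one stage holds: the path runs in one stage.

And the sequence of the two new bonds? The forecast that C8-C10 would change before C1-C7 along the path has the numbers leaning in its favour: they put C8-C10 ahead, though not by enough on every measure for a firm call.

Now go on toward the close of the stretch and look once more at the same two contacts: at 98% of the stretch of the path in which the bonds change the electronic energy at B3LYP-D3(BJ)/def2-SVP in the gas phase is 1.3 kcal/mol below the complex of the two partners, with C1-C7 at 1.75 Å (bond order 0.85), C8-C10 at 1.61 Å (0.92).

The point at 98% of that stretch is not the path's end: its energy stands 6.8 kcal/mol above the minimum at the product end of the path.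

The calculation gives a reaction energy of -8.1 kcal/mol in electronic energy between the minima at the two ends of the path at B3LYP-D3(BJ)/def2-SVP in the gas phase. For steps of this kind the more reliable ωB97M-V/def2-TZVP puts the reaction energy about 6 kcal/mol lower than B3LYP-D3(BJ)/def2-SVP does, which would make it about -14 kcal/mol for this step.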